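Trust the drawing first, and nothing else yet. The step as drawn is `CC1(C)[C@@H](C=O)[C@H:4]2[CH:8]=[CH:3][C@@H:2]1[C:6](=O)[O:7]2>>O=[C:6]=[O:7].CC1(C)[C@@H](C=O)[CH:4]=[CH:8][CH:3]=[CH:2]1`. C2 carries the carbonyl carbon C6 and stands next to the ring carbon with the two methyl groups. C4 carries the ring oxygen O7 and stands next to the ring carbon with the aldehyde group. C3 and C8 share the double bond of the reactant, and C6 and O7 belong to the ester group that bridges C2 and C4. The carbon ring of the reactant has six atoms. As drawn, from left to right, this step is a retro-Diels-Alder loss of carbon dioxide from the bicyclic adduct of a 2-pyrone and an alkene.

Two bonds break, C2-C6 and C4-O7. C2-C3 rises to a double bond, C8-C4 rises to a double bond, and C3-C8 drops to a single bond. O7-C6 rises to a double bond in the carbon dioxide that leaves.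

From the structures alone, the forecaster reasoned that one transition state should connect reactant and products, with a single stage and no intermediate. The forecaster thought that the polar bond C4-O7 would stretch readily and that the stiffer C2-C6 would trail it. It reasoned that both bonds would need to stretch a good way before the new diene appeared, and the saddle should then lie roughly midway between the two ends. The barrier should reflect the cost of partly breaking two bonds against the gain of one conjugated diene.

Now the path, and first its terms: unless something else is named, barriers are counted from the minimum at the reactant end of the path and given in electronic energy, in the gas phase, at B3LYP-D3(BJ)/def2-SVP. Charges are IAO charges and bond orders are Wiberg bond orders in the IAO basis.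

How long are C2-C6 and C4-O7 at a point on the climb? 27% into the stretch of the path in which the bonds change, the electronic energy at B3LYP-D3(BJ)/def2-SVP in the gas phase stands at 24.7 kcal/mol above the minimum at the reactant end of the path; C2-C6 is 1.58 Å long (bond order 0.86), C4-O7 is 1.94 Å long (0.60).

Do C2-C6 and C4-O7 change together or one after the other? C4-O7 reaches half of its change at 38% of the stretch of the path in which the bonds change, while C2-C6 reaches half of its change at 60% of that stretch. The blind forecast that C4-O7 would change before C2-C6 along the path holds: along the path C4-O7 changes before C2-C6.

Where does the transition state lie? The transition state comes at 51% of the stretch of the path in which the bonds change. At the transition state, C2-C6 is less advanced than C4-O7. The blind forecast that the transition state would be central holds: early or late is judged here by the bond orders: on average the two breaking bonds have come 54% of their way at the transition state (early under 40%, late over 60%), which makes it central; the place on the way, in per cent of the stretch, is a second measure.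

How high is the saddle? One computed answer is a 39.5 kcal/mol barrier in electronic energy above the minimum at the reactant end of the path at ωB97M-V/def2-TZVP//B3LYP-D3(BJ)/def2-SVP in the gas phase. The path's own figure is a 32.6 kcal/mol barrier in electronic energy above the minimum at the reactant end of the path at B3LYP-D3(BJ)/def2-SVP in the gas phase. The blind forecast of 32.0 kcal/mol for the barrier in electronic energy above the minimum at the reactant end of the path at B3LYP-D3(BJ)/def2-SVP in the gas phase proved 0.6 kcal/mol too low, which counts as a hit.

Does a second saddle or an intermediate interrupt the way? The blind forecast that the path would run in one stage holds: the path has a single stage.

How much remains of C2-C6 and C4-O7 at the last point of the stretch? 100% into the stretch of the path in which the bonds change, the electronic energy at B3LYP-D3(BJ)/def2-SVP in the gas phase stands at 11.7 kcal/mol above the minimum at the reactant end of the path; C2-C6 is 2.38 Å long (bond order 0.08), C4-O7 is 2.52 Å long (0.02). From the point at 100% of that stretch the energy has 20.5 kcal/mol yet to fall to the minimum at the product end of the path. The calculation gives a reaction energy of -8.8 kcal/mol in electronic energy between the minima at the two ends of the path at B3LYP-D3(BJ)/def2-SVP in the gas phase.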